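Look at what hangs on the reacting atoms in `Brc1ccc(/[CH:8]=[CH:1]\[O:9][CH2:6][C:5]#[CH:7])cc1>>Brc1ccc([C@@H:8]([CH:7]=[C:5]=[CH2:6])[CH:1]=[O:9])cc1`. On the left, a bromophenyl ring and a hydrogen sit on C8, and C8 is double-bonded to C1. C1 carries O9, so the left side is an enol ether. Beyond O9 stands the methylene carbon C6, and C6 is joined to the alkyne carbon C5, whose triple bond runs out to the terminal carbon C7. The chain C8, C1, O9, C6, C5, C7 runs through six atoms, and C8 and C7 stand at its two ends. On the right, C8 carries the ring, the aldehyde carbon C1 and the allene end C7. Reading the two sides against each other, C8-C7 forms and O9-C6 breaks. C1-O9 rises to a double bond, C8-C1 drops to a single bond, C6-C5 rises to a double bond, and C5-C7 drops from a triple to a double bond.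

The step drawn here, read from left to right, is a propargyl Claisen-type [3,3]-sigmatropic rearrangement to an allene.

The forecaster reasoned that a shift through one cyclic transition state would run in one smooth stage with no intermediate. The forecaster reasoned that going from enol ether to carbonyl would be favourable but would fall short of pulling the saddle toward the reactant side, so a central transition state should result. The forecaster expected the bromophenyl ring to lose its conjugation as C8 became tetrahedral, and that loss should push the barrier up. An alkyne end at C7 should also be a less willing partner than an alkene end. The forecaster thought the ring could stabilize charge or radical character at C8, and it reasoned that breaking O9-C6 should lead forming C8-C7.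

Now to the calculation. Barriers are counted from the minimum at the reactant end of the path; unless something else is named they are given in electronic energy, in the gas phase, at B3LYP-D3(BJ)/def2-SVP. Bond orders are Wiberg bond orders in the IAO basis.

The bonds to watch are C8-C7 and O9-C6, and at 1% of the stretch of the path in which the bonds change the electronic energy at B3LYP-D3(BJ)/def2-SVP in the gas phase is 15.6 kcal/mol above the minimum at the reactant end of the path, with C8-C7 at 2.71 Å (bond order 0.03), O9-C6 at 1.48 Å (0.87).

Where does the transition state lie? The transition state lies at 37% of the stretch of the path in which the bonds change.

How do C8-C7 and O9-C6 stand at that point? At 37% of the stretch of the path in which the bonds change the electronic energy at B3LYP-D3(BJ)/def2-SVP in the gas phase is 27.7 kcal/mol above the minimum at the reactant end of the path, with C8-C7 at 2.36 Å (bond order 0.25), O9-C6 at 1.92 Å (0.43). The blind forecast that the transition state would be central does not hold: judged by how far the bond changes have come, the transition state is early.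

How high is the barrier? The calculation gives a barrier in electronic energy above the minimum at the reactant end of the path at ωB97M-V/def2-TZVP//B3LYP-D3(BJ)/def2-SVP in the gas phase that comes to 33.5 kcal/mol. Beside it stands a barrier in electronic energy above the minimum at the reactant end of the path at B3LYP-D3(BJ)/def2-SVP in the gas phase that comes to 27.7 kcal/mol. The blind forecast of 31.0 kcal/mol for the barrier in electronic energy above the minimum at the reactant end of the path at B3LYP-D3(BJ)/def2-SVP in the gas phase came out 3.3 kcal/mol too high.

Do C8-C7 and O9-C6 change together or one after the other? The blind forecast that O9-C6 would change before C8-C7 along the path holds: along the path O9-C6 changes before C8-C7. O9-C6 is half changed at 35% of the stretch of the path in which the bonds change, and C8-C7 is half changed at 57% of that stretch.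

As for the shape of the whole path, the blind forecast that the path would run in one stage holds: the path runs in one stage.

Now take C8-C7 and O9-C6 once more: at 96% of the stretch of the path in which the bonds change the electronic energy at B3LYP-D3(BJ)/def2-SVP in the gas phase is 2.6 kcal/mol below the minimum at the reactant end of the path, with C8-C7 at 1.61 Å (bond order 0.88), O9-C6 at 2.45 Å (0.03). At 96% of that stretch the path is not yet at its end: the energy there lies 15.8 kcal/mol above the minimum at the product end of the path. The step has a reaction energy in electronic energy between the minima at the two ends of the path at B3LYP-D3(BJ)/def2-SVP in the gas phase that comes to -18.4 kcal/mol.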